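Trifluoromethyl member: `CC/[CH:9]=[N+:1](/C)[O-:8].FC(F)(F)C[C:3]#[CH:4]>>CC[C@H:9]1[N:1](C)[O:8][C:3](CC(F)(F)F)=[CH:4]1`. Fluoro member: `CC/[CH:9]=[N+:1](/C)[O-:8].FC[C:3]#[CH:4]>>CC[C@@H:9]1[N:1](C)[O:8][C:3](CF)=[CH:4]1`.

As drawn, from left to right, either reaction is a 1,3-dipolar cycloaddition of a nitrone to an alkyne.

Same in both: the nitrone. C9 carries an ethyl group and one hydrogen and is double-bonded to N1; N1 carries a methyl group and a formal plus charge; O8 sits on N1 with a formal minus charge. The partner in both is a terminal alkyne, C3 triple-bonded to C4, where C4 carries the terminal hydrogen and C3 carries the substituent. Two bonds form in both: C9-C4 and O8-C3. C9-N1 drops to a single bond. C4-C3 is triple in the alkyne and double in the product. The one change is on the alkyne's substituent. In the trifluoromethyl member C3 carries a methylene, and that methylene carries a trifluoromethyl group. In the fluoro member C3 carries a methylene too, and that methylene carries a single fluorine in place of the trifluoromethyl group. The changed group sits on neither C3 nor C4: it is one atom further off, with the methylene between it and C3, the atom that gains the bond to O8. The products are five-membered rings running C9, N1, O8, C3, C4, neutral at N1 and O8, with the ethyl group on C9, the methyl group on N1, and the methylene with its group on C3.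

Which barrier is the lower is said only for gaps over 1.0 kcal/mol; the kind of energy and the level stay the same throughout: electronic energy, at B3LYP-D3(BJ)/def2-SVP; the energies in both media rest on the geometries optimised in the gas phase; either member's barrier starts from the separated molecules. For the trifluoromethyl member the barrier in the gas phase is 7.0 kcal/mol, for the fluoro member it is 5.6 kcal/mol: the fluoro member has the lower barrier, by 1.4 kcal/mol. The trifluoromethyl member comes to a barrier of 11.2 kcal/mol in a conductor-like polarizable continuum model of acetonitrile, the fluoro member to one of 9.5 kcal/mol: the two lie 1.7 kcal/mol apart, and the fluoro member has the lower barrier. The change from the gas phase to the conductor-like model of acetonitrile moves the trifluoromethyl member's barrier by +4.2 kcal/mol and the fluoro member's by +3.9 kcal/mol; with its sign, as the fluoro member's barrier less the trifluoromethyl member's, the gap reads -1.4 kcal/mol and then -1.7 kcal/mol: a move of 0.3 kcal/mol. For the 266 pairs counted in this class, which 274 reactions make up, the median size of a barrier's move is 4.0 kcal/mol, that of a gap's move 0.4 kcal/mol; 0.8 kcal/mol or less is the move of eight gaps in ten; 183 of the pairs have a gap that is called in the gas phase: in the conductor-like model of acetonitrile the order is kept in 162 of these, turned round in 1 and too close to call in 20; this pair is one of those counted. Should a further pair of this class come up, the gap in the conductor-like model of acetonitrile is estimated as the gap in the gas phase, plus or minus 0.8 kcal/mol in eight cases of ten; a single barrier is another matter: its median move, 4.0 kcal/mol, is at least twice the gap's, 0.4 kcal/mol; none of these numbers says how accurate the continuum model is. Here the gap moves by 0.3 kcal/mol, which is within the allowance of 0.8 kcal/mol; the pair's order holds: the fluoro member has the lower barrier in the gas phase and in the conductor-like model of acetonitrile.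

How often such an estimate holds was counted on some computed cases of the class; for further cases it may hold less often.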